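The one bond that has to be made in `C1CCC(/[N:9]=[CH:1]/[CH:4]=[N+:6]=[N-:5])C1>>C1CCC([n:9]2[n:5][n:6][cH:4][cH:1]2)C1` is N9-N5, and no bond has to be broken outright. As drawn, from left to right, this step is a ring closure of an alpha-diazoimine to a 1,2,3-triazole. The reactant is an open chain of five heavy atoms, linked in the sequence N9, C1, C4, N6, N5. N9 is the imine nitrogen: it carries the cyclopentyl group and is double-bonded to C1. C1 and C4 each bear one hydrogen and are joined by a single bond. C4 is the carbon of the diazo group, whose central atom N6 carries a formal positive charge, while the terminal atom N5 carries a formal negative charge and bears no substituent. The new bond N9-N5 joins the two ends of this chain and closes a five-membered triazole ring with no formal charges. In a Kekulé drawing of that ring, N9-C1 and C4-N6 drop to single bonds and C1-C4 rises to a double bond. N9 now bears the cyclopentyl group and two ring neighbours, C1 and N5. Electronic energies in the gas phase, barriers from the reactant at its lowest located minimum; both levels on geometries from B3LYP-D3(BJ)/def2-SVP. The barrier of this step: 7.0 kcal/mol at B3LYP-D3(BJ)/def2-SVP; 9.0 kcal/mol at ωB97M-V/def2-TZVP; the move, +2.0 kcal/mol. The class's own record, 80 steps computed alike: a median move of +2.0 kcal/mol, eight of ten from +0.4 kcal/mol to +2.6 kcal/mol: this step lies inside that span. The barrier at ωB97M-V/def2-TZVP of a next step computed alike is estimated by its barrier at B3LYP-D3(BJ)/def2-SVP with the class's median added, give or take 1.6 kcal/mol: in the class itself that held for eight of ten or more of the steps. Left as it stands, this step's 7.0 kcal/mol at B3LYP-D3(BJ)/def2-SVP lies 2.0 kcal/mol from its barrier at ωB97M-V/def2-TZVP; adding the median gives 9.0 kcal/mol and leaves 0.0 kcal/mol: within the allowance. This step does not belong to the 80 steps counted.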